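`C[C@@H]1[C@@H](C=O)[C@@H:9]2[CH:5]=[N:8][C@H:1]1[N:2]=[N:6]2>>C[C@@H]1[C@@H](C=O)[CH:9]=[CH:5][N:8]=[CH:1]1.[N:6]#[N:2]`

`CC(C)[C@@H]1[C@@H](C)[C@@H:1]2[N:2]=[N:6][C@H:9]1[CH:5]=[N:8]2>>CC(C)[C@@H]1[C@@H](C)[CH:1]=[N:8][CH:5]=[CH:9]1.[N:6]#[N:2]`

The two reactions shown share their class: either one, taken from left to right as drawn, is a retro-Diels-Alder loss of dinitrogen from the bridged adduct of an azine and an alkene or allene.

One group separates the two structures: the formyl member carries a formyl group on a ring carbon, and the isopropyl member carries an isopropyl group on that same carbon. On the left-hand side of each member stands one bridged molecule with C9 and C1 as its bridgeheads. Three bridges join them: C5 and N8, doubly bonded to each other; N6 and N2, doubly bonded to each other; and two unlabelled ring carbons. On the right-hand side stand two molecules: dinitrogen, made of N6 and N2, and a six-membered ring of C9, C5, N8, C1 and the two unlabelled carbons. C9-N6 and N2-C1 are gone. N6-N2 is a triple bond on the right-hand side, C9-C5 rises to a double bond, C1-N8 rises to a double bond, and N8-C5 drops to a single bond. On both sides of each member, the changed group sits on the unlabelled ring carbon bonded to C9: next to an atom whose bonds change.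

The four reaction energies are electronic energies, computed at B3LYP-D3(BJ)/def2-SVP; right-hand side less left-hand side, taken between the separate, relaxed molecules of the two sides: that is either member's reaction energy; the same structures, those optimised in the gas phase, are used in both media; lower means more negative or less positive, and a lower member is named only where the two differ by more than 1.0 kcal/mol. Taken in the gas phase, the reaction energy is -30.9 kcal/mol in the formyl member's case and -29.5 kcal/mol in the isopropyl member's: a difference of 1.4 kcal/mol, and the formyl member lies lower. In a conductor-like polarizable continuum model of toluene, -29.3 kcal/mol is computed as the reaction energy of the formyl member, -28.0 kcal/mol as that of the isopropyl member; the formyl member's reaction energy is the lower of the two, by 1.3 kcal/mol. The difference, the isopropyl member's reaction energy less the formyl member's, is itself a reaction energy: that of a formal exchange, the isopropyl member's reaction run forwards and the formyl member's run backwards. Putting the conductor-like model of toluene in place of the gas phase shifts the formyl member's reaction energy by +1.6 kcal/mol and the isopropyl member's by +1.5 kcal/mol; that takes the difference from +1.4 kcal/mol to +1.3 kcal/mol: a change of 0.1 kcal/mol. In this class, where 416 pairs of 385 reactions are counted, the median sizes are 1.3 kcal/mol for the shift of a reaction energy and 0.2 kcal/mol for the change of a difference; in eight pairs out of ten the change stays at 0.4 kcal/mol or less; 191 pairs can be ranked in the gas phase, and in the conductor-like model of toluene the ranking is unchanged in 179, reversed in none and lost, as too close, in 12; this pair was itself counted for the class. For one more pair from the class, take the difference as it stands in the gas phase and use that value in the conductor-like model of toluene: eight pairs out of ten stay within 0.4 kcal/mol; in 179 of the 191 ranked pairs the lower member stays the same; a difference changes by 0.2 kcal/mol in the median, a reaction energy on its own shifts by 1.3 kcal/mol: at least twice as much; what is measured is the change of medium, not the error of the continuum model. In this pair the difference changes by 0.1 kcal/mol, within the rule's 0.4 kcal/mol; and the formyl member keeps the lower reaction energy from the gas phase to the conductor-like model of toluene.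

How often such an estimate holds was counted on some computed cases of the class; for further cases it may hold less often.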